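Three nitrogens in a row form the reacting end of `CC(=O)[N-:1]/[N+:2](C)=[N:7]/C(F)(F)F`. N1 carries the acetyl group and a formal negative charge; N2, in the middle, carries a methyl group and a formal positive charge; N7 is joined to N2 by a double bond and carries the trifluoromethyl group. The other reactant, `C[C:9]#[CH:3]`, has a triple bond between C9, which carries a methyl group, and C3, which carries a hydrogen. N1 and N7 are the two ends of the nitrogen chain, and C9 and C3 are the two ends of the triple bond, so each nitrogen end can take one carbon. The product as drawn, `CC(=O)[N:1]1[N:2](C)[N:7](C(F)(F)F)[C:9](C)=[CH:3]1`, shows which pairing applies here: N7 is bonded to C9, and N1 is bonded to C3. Two bonds form, N7-C9 and N1-C3, and they close a five-membered ring of N1, N2, N7, C9 and C3. In the same step N7-N2 drops to a single bond and C9-C3 drops to a double bond. Going round the ring, N1 carries the acetyl group, N2 keeps its methyl group, N7 carries the trifluoromethyl group, C9 carries its methyl group and C3 carries its hydrogen. The nitrogen with the trifluoromethyl group thus stands next to the carbon with the methyl group, and the nitrogen with the acetyl group stands next to the carbon with the hydrogen. No atom of the product bears a formal charge as drawn, and every atom of both reactants remains in it. At the saddle point of this step the reacting atoms form a ring of five atoms. The next question is the height of that saddle point.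

Energies are electronic, at B3LYP-D3(BJ)/def2-SVP; the barrier is counted from the complex of the two partners; each number in a solvent rests on single points at the gas-phase geometries and is set against the gas phase; 0.5 kcal/mol or less counts as about the same. The calculation gives this cycloaddition a barrier of 15.7 kcal/mol in the gas phase. For acetonitrile, the conductor-like model raises the barrier by 1.3 kcal/mol; SMD raises it by 1.0 kcal/mol. For toluene, the conductor-like model raises the barrier by 0.7 kcal/mol; SMD lowers it by 0.3 kcal/mol: the second counts as about the same as in the gas phase. Acetonitrile leaves the barrier 0.6 kcal/mol above where toluene leaves it, both in the conductor-like model. By charge is meant the IAO charge. The labelled atoms are the nitrogens N1, N2 and N7 of the chain and the alkyne carbons C9 and C3; at them N7-C9 and N1-C3 form, N7-N2 drops to a single bond, C9-C3 drops to a double bond, and N1-N2 is drawn single on both sides. At the transition state the labelled atoms bear 0.29 e less charge, signs aside, than at the reactant end of the path. Of every 100 steps computed alike whose labelled atoms bear over 0.10 e less charge, signs aside, at the transition state, acetonitrile in the conductor-like model lowers the barrier in 31, leaves it about the same in 35 and raises it in 34: this step is one of the 34 with the higher barrier; in SMD acetonitrile raises this step's barrier.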